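Four atoms make up the ring in which the bonds change at the saddle point of this step: `C[O:8][C@H:2](C)[CH2:9][O:7]N>>C[O:8][CH2:9][C@H:2](C)[O:7]N`. A class here gathers steps in which the same bonds change; in this step two carbon-oxygen bonds form and two carbon-oxygen bonds break; its fellow members are steps that start from one molecule, from two public data sets, recomputed here. Of a structure only the changing bonds, and which of them have an atom in common, decide on membership; 9 non-hydrogen atoms is the largest member's size.

The reactant is a neutral open-chain molecule, an ether that also carries an aminooxy group, and it has no ring as drawn. At its centre stand two carbons, C2 and C9, joined by a single bond. C2 is a stereocentre as drawn: it bears a hydrogen, a methyl group and O8, the oxygen of a methoxy group. C9 is a methylene carbon, and it bears O7, whose other neighbour is the nitrogen of an amino group. Neither reacting oxygen carries a hydrogen, and no atom of the reactant has a formal charge. The ring at the saddle point consists of C2, O8, C9 and O7, with each carbon linked in it to both oxygens. Of its four links, C2-O8 breaks, which takes the methoxy oxygen from C2, and C9-O7 breaks, which takes the aminooxy oxygen from C9. Across the same ring, C2-O7 forms and C9-O8 forms. The product, an isomer of the reactant, has the aminooxy group on C2 and the methoxy group on C9.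

In this class one molecule passes through the saddle point; level, geometries and harmonic frequencies: B3LYP-D3(BJ)/def2-SVP; an ideal gas, 298.15 K, 1 atm; barriers count from the minimum at the reactant end of the path. From electronic to Gibbs free energy a barrier adds three changes: zero-point energy, thermal enthalpy, and entropy times minus the temperature. This step's barrier is 80.8 kcal/mol in electronic energy and 77.0 kcal/mol in free energy: a correction of -3.8 kcal/mol. Taken alone the entropy term amounts to -0.5 kcal/mol; with one molecule, translation is kept and rotation nearly so, and what changes is vibration. Among 127 steps of this class the correction runs from -4.9 kcal/mol to -2.6 kcal/mol in four cases of five, with -3.5 kcal/mol as its median; the step told here lies inside that range. An estimate for a further step of the class: its electronic barrier with 3.5 kcal/mol taken off, give or take 1.4 kcal/mol; at least four counted steps in five bear that out. Tried on this step: 80.8 kcal/mol with 3.5 kcal/mol taken off comes to 77.3 kcal/mol; the calculation gives 77.0 kcal/mol: 0.3 kcal/mol off, inside the margin.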